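Start with the ring, `COC(=O)[C:8]1=[C:6](c2ccco2)[CH2:5][S:1](=O)(=O)[CH2:4]1`. It has five members. Sulfur S1 carries two oxygens and sits between two methylene carbons, C4 and C5. Next to those carbons stand the two ring carbons of the double bond: C8 carries the methyl ester and C6 carries the furan ring.

The step as drawn is `COC(=O)[C:8]1=[C:6](c2ccco2)[CH2:5][S:1](=O)(=O)[CH2:4]1>>COC(=O)[C:8]([C:6](c1ccco1)=[CH2:5])=[CH2:4].O=[S:1]=O`.

The step drawn here, read from left to right, is a cheletropic loss of sulfur dioxide from a 3-sulfolene to a diene.

Reading the drawing, two bonds break, C5-S1 and C4-S1, and sulfur leaves with both of its oxygens. In the drawn product, C5-C6 rises to a double bond and C8-C4 rises to a double bond, while C6-C8 drops to a single bond. The ester stays on C8 and the furan ring stays on C6.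

The saddle point and the minima on both sides were optimised at B3LYP-D3(BJ)/def2-SVP in the gas phase. Every other level here is a single point on those geometries. When I read a barrier in a paper, I want to know which level it belongs to. So how high is the saddle point between the ring and the two products? How far does that number differ from level to level? And where do the separate products lie relative to the ring?

Unless something else is named, an energy here is an electronic energy at B3LYP-D3(BJ)/def2-SVP in the gas phase, and a barrier is counted from the reactant at its lowest located minimum.

Take the shifts before the barriers, beginning with the first single point.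

Going from B3LYP-D3(BJ)/def2-SVP to B3LYP/6-31G(d)//B3LYP-D3(BJ)/def2-SVP, in electronic energy in the gas phase, raises the barrier, counted from the reactant at its lowest located minimum, by 2.7 kcal/mol.

The second single point keeps the basis set of that one and changes the functional.

Going from B3LYP-D3(BJ)/def2-SVP to M06-2X/6-31G(d)//B3LYP-D3(BJ)/def2-SVP, in electronic energy in the gas phase, raises the barrier, counted from the reactant at its lowest located minimum, by 9.4 kcal/mol.

The third brings another functional and another basis set.

Going from B3LYP-D3(BJ)/def2-SVP to ωB97X-D/def2-TZVP//B3LYP-D3(BJ)/def2-SVP, in electronic energy in the gas phase, raises the barrier, counted from the reactant at its lowest located minimum, by 12.4 kcal/mol.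

Now the barriers themselves, in the same order. For the ring losing its sulfur dioxide, the geometry's own level has a 25.5 kcal/mol barrier in electronic energy above the reactant at its lowest located minimum at B3LYP-D3(BJ)/def2-SVP in the gas phase. The first single point gives a 28.2 kcal/mol barrier in electronic energy above the reactant at its lowest located minimum at B3LYP/6-31G(d)//B3LYP-D3(BJ)/def2-SVP in the gas phase. With the second, the calculation has a 34.9 kcal/mol barrier in electronic energy above the reactant at its lowest located minimum at M06-2X/6-31G(d)//B3LYP-D3(BJ)/def2-SVP in the gas phase. The third single point gives a 37.9 kcal/mol barrier in electronic energy above the reactant at its lowest located minimum at ωB97X-D/def2-TZVP//B3LYP-D3(BJ)/def2-SVP in the gas phase.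

That leaves the two products, the diene `C=C(C(=C)c1ccco1)C(=O)OC` and sulfur dioxide `O=S=O`, set against the starting ring. The geometry's own level has a reaction energy in electronic energy between the separate, relaxed molecules of the two sides at B3LYP-D3(BJ)/def2-SVP in the gas phase that comes to 13.5 kcal/mol. The first single point gives a reaction energy in electronic energy between the separate, relaxed molecules of the two sides at B3LYP/6-31G(d)//B3LYP-D3(BJ)/def2-SVP in the gas phase that comes to 11.1 kcal/mol. The second has a reaction energy in electronic energy between the separate, relaxed molecules of the two sides at M06-2X/6-31G(d)//B3LYP-D3(BJ)/def2-SVP in the gas phase that comes to 19.4 kcal/mol. The third gives a reaction energy in electronic energy between the separate, relaxed molecules of the two sides at ωB97X-D/def2-TZVP//B3LYP-D3(BJ)/def2-SVP in the gas phase that comes to 20.5 kcal/mol.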